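For the step `C/[N:2]=[CH:3]/[CH:9]=[C:5](/c1ccc(Br)cc1)[O:7][C:1](C)=O>>C[N:2](/[CH:3]=[CH:9]\[C:5](c1ccc(Br)cc1)=[O:7])[C:1](C)=O`, N2-C1 has to be made and O7-C1 broken: which other bonds change between the labelled atoms, and what barrier does the step have?

As drawn, from left to right, this step is a 1,5-shift of an acyl group from oxygen to nitrogen.

The reactant is an enol acetate that also carries an imine. The acetyl carbon C1 is bonded to O7 and bears a methyl group and a carbonyl oxygen. O7 stands on C5, which also bears a para-bromophenyl group and is joined by a double bond to C9. C9 bears one hydrogen and is joined by a single bond to C3. C3 bears one hydrogen and is joined by a double bond to N2, and N2 bears a methyl group. As drawn, O7 and C3 stand on the same side of the C9-C5 double bond, and the methyl group on N2 stands opposite C9 across the N2-C3 double bond. The chain O7, C5, C9, C3, N2 links the atom that holds the acetyl group to the atom that receives it.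

N2-C1 forms and O7-C1 breaks. N2-C3 drops to a single bond, C3-C9 rises to a double bond, C9-C5 drops to a single bond, and C5-O7 rises to a double bond. Both drawn structures are neutral. In the product, N2 is an amide nitrogen bearing the acetyl group, the methyl group and C3. C5 is a ketone carbon with O7 as its carbonyl oxygen, and N2 and C5 stand on the same side of the new C3-C9 double bond.

Geometries from B3LYP-D3(BJ)/def2-SVP; on them electronic energies in the gas phase, barriers from the reactant at its lowest located minimum. This step's barrier is 9.1 kcal/mol at B3LYP/def2-SVP and 7.2 kcal/mol at B3LYP-D3(BJ)/def2-SVP: it moves by -1.9 kcal/mol. Over 64 steps of the class, computed alike, that change has a median of -1.8 kcal/mol; its middle eight tenths run from -4.8 kcal/mol to -0.6 kcal/mol: this step lies inside that span. A next step of this class computed alike: its barrier at B3LYP/def2-SVP plus the class's median, give or take 3.0 kcal/mol, is what to expect at B3LYP-D3(BJ)/def2-SVP: it held in eight of ten or more of these steps. On this step itself 9.1 kcal/mol with the median added gives 7.3 kcal/mol, 0.1 kcal/mol from the 7.2 kcal/mol at B3LYP-D3(BJ)/def2-SVP: within that allowance.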